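Look at the two reactants as drawn before you think about any energy. The 2-hydroxypropan-2-yl member is `CC(C)(O)[N:8](O)[O:9][CH3:7]` and the isopropenyl member is `C=C(C)[N:8](O)[O:9][CH3:7]`. In both, N8 bears a hydroxyl group, the oxygen O9 and one carbon group, and O9 bears the methyl carbon C7. What is drawn differently in the products? The methyl group sits on nitrogen: C7-O9 breaks and C7-N8 forms. N8 then has four bonds and a formal positive charge, and O9 a formal negative one. The three reacting atoms make a ring of three atoms at the transition state.

Where does the one change sit? It sits directly on N8, an atom that takes up a new bond. In one member the carbon attached to N8 is saturated and bears two methyl groups and a hydroxyl group. In the other member that carbon is part of a carbon-carbon double bond and bears one methyl group.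

What would you make of that from the structures alone? A forecaster who saw no number reasoned that the nitrogen lone pair is used up in the new bond to carbon. It reasoned that the double bond next to nitrogen shares in that lone pair and steadies the reactant. That sharing was expected to be gone once nitrogen is quaternary and positive. The forecaster thought an unsaturated carbon a poor neighbour for a positive nitrogen as well. For the saturated group the forecaster argued that nothing of this kind would be given up. It reasoned that the hydroxyl hydrogen could turn toward O9 and steady the negative charge growing there.

Now you need energies, and a convention for them: unless something else is named, an energy here is an electronic energy at B3LYP-D3/TZVP in the gas phase, and a barrier is counted from the reactant as the data set optimised it on its own. The energies are the RGD1 data set's own, at B3LYP-D3/TZVP; the set assigned each saddle point to its reaction with a trained classifier and reports no path followed from any of them at a DFT level; bond orders and charges are ours, at B3LYP-D3(BJ)/def2-SVP on the data set's geometries.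

Which member has which barrier? The calculation gives the comparison directly: the blind forecast that the 2-hydroxypropan-2-yl member would have the lower barrier does not hold: the barrier in electronic energy at B3LYP-D3/TZVP in the gas phase (above the reactant as the data set optimised it on its own) for the isopropenyl member, 67.4 kcal/mol, is lower than that for the 2-hydroxypropan-2-yl member, 69.0 kcal/mol. From one member to the other, the barrier in electronic energy at B3LYP-D3/TZVP in the gas phase (above the reactant as the data set optimised it on its own) of the isopropenyl member lies 1.6 kcal/mol below that of the 2-hydroxypropan-2-yl member. On the size of the gap: the blind forecast of 4.0 kcal/mol for the gap by which the 2-hydroxypropan-2-yl member would lie below the other, both barriers taken in electronic energy at B3LYP-D3/TZVP in the gas phase (above the reactant as the data set optimised it on its own), came out 5.6 kcal/mol too large.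

Next, set the two saddle points side by side. A word on terms: by bond order is meant the Wiberg bond order in the IAO basis, at B3LYP-D3(BJ)/def2-SVP on the data set's geometries. The changed group stands on N8. The bond to ask about is C7-N8, then C7-O9. For these the calculation finds that the two members are about the same in the C7-N8 distance, the C7-O9 distance, the mean share of their change in bond order that the two forming and breaking bonds have made and the synchronicity, all at the transition state. On its position, the transition state is central in both members.

And the product side? There the calculation separates the pair: the reaction energy in electronic energy at B3LYP-D3/TZVP in the gas phase (between the molecules of the two sides, each as the data set optimised it on its own) for the isopropenyl member, 5.5 kcal/mol, is higher than that for the 2-hydroxypropan-2-yl member, -2.0 kcal/mol.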